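Look at what is drawn before anything else. The diazo compound is `C[CH:1]=[N+:6]=[N-:4]` and the alkyne is `COC(=O)C[C:9]#[CH:3]`. Which groups sit on the reacting atoms? You find a methyl group and a hydrogen on C1, the carbon of the diazo unit, while N4 stands at the far end of that unit. On the alkyne, C3 carries a hydrogen, and C9 carries the methylene chain that ends in the ester group. Here is the reaction as drawn for the methyl member: `C[CH:1]=[N+:6]=[N-:4].COC(=O)C[C:9]#[CH:3]>>COC(=O)C[C:9]1=[CH:3][N:4]=[N:6][C@@H:1]1C`. Two bonds form, C1-C9 and N4-C3, and a five-membered ring closes.

Now swap the methyl group on C1 for an ethyl group, and you have `CC[CH:1]=[N+:6]=[N-:4]`. What has changed, and where? One methylene has been added, in the group attached directly to C1, an atom that gains a bond.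

What would you expect from the structures alone? The forecaster reasoned that the extra carbon would slightly raise the energy of the dipole's highest occupied orbital and mildly lower the barrier. It expected the ethyl group to come close to the ester-bearing chain on C9 and slightly raise the barrier as well. The forecaster judged that the two effects would largely cancel. It expected the second effect to be the more noticeable one. The forecaster expected a marginally lower barrier for the methyl member, and it expected the two barriers to come out about the same.

What follows is electronic energy at ωB97M-V/def2-TZVP on geometries from B3LYP-D3(BJ)/def2-SVP in the gas phase, with each barrier counted from the separated molecules, wherever nothing else is named. In the calculation, the barrier in electronic energy above the separated molecules at ωB97M-V/def2-TZVP//B3LYP-D3(BJ)/def2-SVP in the gas phase of the ethyl member lies 1.2 kcal/mol above that of the methyl member. The blind forecast that the two barriers would come out about the same does not hold: the barrier in electronic energy above the separated molecules at ωB97M-V/def2-TZVP//B3LYP-D3(BJ)/def2-SVP in the gas phase for the ethyl member, 14.3 kcal/mol, is higher than that for the methyl member, 13.1 kcal/mol. On the size of the gap, the blind forecast of 0.4 kcal/mol for the gap between the two barriers in electronic energy above the separated molecules at ωB97M-V/def2-TZVP//B3LYP-D3(BJ)/def2-SVP in the gas phase came out 0.8 kcal/mol too small.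

Now you look inside each member's transition state. By bond order is meant the Wiberg bond order in the IAO basis, at B3LYP-D3(BJ)/def2-SVP. You would start with C1-C9, the new bond at the carbon that carries the changed group, and then turn to N4-C3. What do these two bonds show, and how evenly do they change? The two members are about the same in the mean share of their change in bond order that the two forming bonds have made, the share of its change in bond order that C1-C9 has made, the share of its change in bond order that N4-C3 has made and the synchronicity, all at the transition state. And where does the saddle point sit on the path? The transition state is early in both members.

Where does the step end? It ends at the ring, `COC(=O)CC1=CN=N[C@@H]1C` for the methyl member and `CC[C@@H]1N=NC=C1CC(=O)OC` for the ethyl member. The reaction energy in electronic energy between the separate, relaxed molecules of the two sides at ωB97M-V/def2-TZVP//B3LYP-D3(BJ)/def2-SVP in the gas phase for the methyl member, -60.9 kcal/mol, and that for the ethyl member, -61.4 kcal/mol, are about the same.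

One more pair of barriers closes the case: the barrier in electronic energy above the separated molecules at B3LYP-D3(BJ)/def2-SVP in the gas phase for the methyl member, 9.4 kcal/mol, is lower than that for the ethyl member, 10.5 kcal/mol.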